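The groups at the reacting atoms can be read off the reaction as drawn: `COC(=O)c1ccc([C@H:8]2[CH:1]=[CH:4][CH2:2][O:5][S@@:9]2=O)cc1>>COC(=O)c1ccc(/[CH:8]=[CH:1]\[CH:4]=[CH2:2])cc1.O=[S:9]=[O:5]`. The step drawn here, read from left to right, is a retro-hetero-Diels-Alder loss of sulfur dioxide from a sultine to a diene.

What does the sultine carry? Its ring has six members, in the order C8, C1, C4, C2, O5, S9. C8 is a stereocentre: it bears one hydrogen and a benzene ring, and that benzene ring carries a methyl ester group para to C8. Within the sultine ring, C8 is bonded to C1 on one side and to S9 on the other. C1 and C4 each bear one hydrogen and share the only carbon-carbon double bond of the sultine ring. C2 is a methylene group bonded to C4 and O5. S9, also a stereocentre, joins O5 to C8 and bears one doubly bonded oxygen outside the ring.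

Which bonds change? Two bonds break, C8-S9 and C2-O5, and these are the two links between the carbon chain and the sulfur unit. C1-C4 drops to a single bond. C8-C1 rises to a double bond, C4-C2 rises to a double bond, and O5-S9 rises to a double bond. At the saddle point the reacting atoms form a ring of six atoms, and the shape is endo.

What is new in the products? The diene is a chain of four carbons with double bonds C8-C1 and C4-C2. C8 keeps its benzene ring, drawn cis to C4 across C8-C1, and C2 is now a terminal methylene group. S9 leaves as sulfur dioxide, bearing O5 and its original oxygen.

How high is the barrier of this step?

Electronic energies in the gas phase, barriers from the reactant at its lowest located minimum; both levels on geometries from B3LYP-D3(BJ)/def2-SVP. +6.1 kcal/mol: by so much this step's barrier moves from B3LYP-D3(BJ)/def2-SVP, 22.4 kcal/mol, to ωB97M-V/def2-TZVP, 28.5 kcal/mol. Among the 82 steps of its class computed alike the median move is +5.3 kcal/mol; between +3.5 kcal/mol and +8.0 kcal/mol lie eight of ten: this step lies inside that span. A next step of this class computed alike: its barrier at B3LYP-D3(BJ)/def2-SVP plus the class's median, give or take 2.7 kcal/mol, is what to expect at ωB97M-V/def2-TZVP: it held in eight of ten or more of these steps. This step's own sum, 27.7 kcal/mol, misses its barrier at ωB97M-V/def2-TZVP by 0.8 kcal/mol: within the allowance; with nothing added the two barriers lie 6.1 kcal/mol apart; this step is itself among the 82 steps counted.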